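The question: in the reaction `c1csc([C:4]#[CH:6])c1.C[S:9][OH:2]>>C[S@:9]([C:4](c1cccs1)=[CH2:6])=[O:2]`, how high is the barrier at each level of theory used, and how far does that number differ from one level to another?

Two bonds have to be made and one has to be broken: C6-H2 forms and C4-S9 forms, while O2-H2 breaks. The hydrogen H2 starts on O2 of the acid and ends on C6, the terminal carbon of the alkyne. The sulfur S9, which carries the methyl group, ends on C4, the alkyne carbon that carries the thiophene ring. O2 stays attached to S9 on both sides of the arrow, and their bond goes from single to double. C6-C4 is drawn triple on the left and double on the right.

As drawn, from left to right, this step is a syn addition of a sulfenic acid to an alkyne over five centres, giving the vinyl sulfoxide.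

The saddle point and the minima on both sides were optimised at B3LYP-D3(BJ)/def2-SVP, and every other level here is a single point on those structures. Three questions are open. How high is the barrier at the level of the geometry? What does each single point give for that barrier, and how large is the shift against the geometry's own level? What reaction energy goes with each level?

The setting, unless another is named: electronic energy, B3LYP-D3(BJ)/def2-SVP, the gas phase, with a barrier measured from the separated molecules. The calculation gives a 5.7 kcal/mol barrier at B3LYP-D3(BJ)/def2-SVP in the gas phase, in electronic energy, above the separated molecules. Across the whole step, from the acid and the alkyne to the vinyl sulfoxide, it finds a reaction energy of -27.4 kcal/mol at B3LYP-D3(BJ)/def2-SVP in the gas phase, in electronic energy, between the separate, relaxed molecules of the two sides.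

Take M06-2X/6-31G(d) next, a second functional with its own basis set. The single point on the saddle point and the minima comes to an 11.9 kcal/mol barrier at M06-2X/6-31G(d)//B3LYP-D3(BJ)/def2-SVP in the gas phase, in electronic energy, above the separated molecules. With B3LYP-D3(BJ)/def2-SVP as the reference, M06-2X/6-31G(d)//B3LYP-D3(BJ)/def2-SVP gives a barrier, counted from the separated molecules, that is 6.2 kcal/mol higher, in electronic energy in the gas phase. For the step as a whole, the calculation has a reaction energy of -27.1 kcal/mol at M06-2X/6-31G(d)//B3LYP-D3(BJ)/def2-SVP in the gas phase, in electronic energy, between the separate, relaxed molecules of the two sides.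

Two levels remain, ωB97X-D/6-311+G(d,p) and ωB97X-D/def2-TZVP, which carry one functional with two basis sets. The first of them returns a 14.9 kcal/mol barrier at ωB97X-D/6-311+G(d,p)//B3LYP-D3(BJ)/def2-SVP in the gas phase, in electronic energy, above the separated molecules. With B3LYP-D3(BJ)/def2-SVP as the reference, ωB97X-D/6-311+G(d,p)//B3LYP-D3(BJ)/def2-SVP gives a barrier, counted from the separated molecules, that is 9.2 kcal/mol higher, in electronic energy in the gas phase. Over the whole step it comes to a reaction energy of -24.7 kcal/mol at ωB97X-D/6-311+G(d,p)//B3LYP-D3(BJ)/def2-SVP in the gas phase, in electronic energy, between the separate, relaxed molecules of the two sides.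

The second of them returns a 12.4 kcal/mol barrier at ωB97X-D/def2-TZVP//B3LYP-D3(BJ)/def2-SVP in the gas phase, in electronic energy, above the separated molecules. With B3LYP-D3(BJ)/def2-SVP as the reference, ωB97X-D/def2-TZVP//B3LYP-D3(BJ)/def2-SVP gives a barrier, counted from the separated molecules, that is 6.7 kcal/mol higher, in electronic energy in the gas phase. Over the whole step it comes to a reaction energy of -33.0 kcal/mol at ωB97X-D/def2-TZVP//B3LYP-D3(BJ)/def2-SVP in the gas phase, in electronic energy, between the separate, relaxed molecules of the two sides.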